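The forecaster thought first of the six-membered ring. The drawing is `O=[S@@:3]1[O:7][CH2:6][CH:9]=[CH:4][C@H:5]1C1CCC1>>O=[S:3]=[O:7].C1CC(/[CH:5]=[CH:4]\[CH:9]=[CH2:6])C1`. Walking around that ring from the sulfur, S3 is bonded to O7, O7 to the methylene carbon C6, C6 to C9, C9 by a double bond to C4, C4 to C5, and C5 back to S3. The sulfur also bears a second oxygen outside the ring, and C5 bears the cyclobutyl group and one hydrogen. On the right of the arrow stand sulfur dioxide and an open diene that keeps the cyclobutyl group on C5. Two bonds break, C5-S3 and C6-O7. C4-C9 drops to a single bond. C5-C4 and C9-C6 rise to double bonds, and O7-S3 rises to a double bond as well.

As drawn, from left to right, this step is a retro-hetero-Diels-Alder loss of sulfur dioxide from a sultine to a diene.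

The forecaster pictured one motion with six electrons moving around the ring. It reasoned that C5-S3 was the weaker of the two breaking bonds in the reactant. It argued that the cyclobutyl group would stabilize partial positive or radical character at C5 as the bond to sulfur stretched. The carbon-sulfur bond should therefore be stretched a great deal at the transition state. The carbon-oxygen bond should be stretched only moderately from its normal single-bond length. The forecaster judged that the transition state would be central because the carbon-oxygen bond would still be substantially intact, the carbon-sulfur bond would be largely gone and the new conjugation would be only partly set up. The forecaster expected the substituent at C5 to help the step along, and it settled on a barrier on those grounds.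

Now for what the calculation delivers, starting with the geometry. At the transition state the reacting atoms form a ring of six atoms, and the path is the endo one. This saddle point comes with a single imaginary frequency of 399i cm-1. Along the path the bonds change in one stage.

Take the sulfur side of the ring first. The optimised ring has a C5-S3 distance of 1.87 Å at the reactant end of the path. The optimised transition state has a C5-S3 distance of 2.31 Å at the transition state. The forecast of 2.45 Å for C5-S3 was 0.14 Å too long, which counts as a hit.

Next comes the oxygen side, where the optimised ring has a C6-O7 distance of 1.43 Å at the reactant end of the path. The transition state in the calculation has a C6-O7 distance of 1.95 Å at the transition state. The forecast of 2.05 Å for C6-O7 was 0.10 Å too long, which counts as a hit.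

Lengths are one measure, and a chemist also wants to know how much of each bond is left. Bond orders are Wiberg bond orders in the IAO basis and charges are IAO charges, at B3LYP-D3(BJ)/def2-SVP. The two breaking bonds show a bond order of 0.38 for C5-S3 at the transition state and a bond order of 0.42 for C6-O7. Along the carbon chain of the coming diene, the calculation has a bond order of 1.34 for C5-C4, a bond order of 1.40 for C9-C6 and a bond order of 1.47 for C4-C9. On the side of the departing sulfur dioxide there is a bond order of 1.10 for O7-S3. The ring oxygen itself carries -0.56 e on O7 at the reactant end of the path, and the computed saddle point has -0.68 e on O7 at the transition state.

How far have the two breaking bonds come? C5-S3 stands at 56% of its change in bond order, and C6-O7 stands at 57% of its change in bond order. On average the two breaking bonds stand at 56% of their change in bond order, and the calculation gives a synchronicity of 0.99 at the transition state. The guess that the carbon-sulfur bond would be much further broken than the carbon-oxygen bond does not hold: by bond order the two have come about equally far. What does the motion across the saddle point look like? C5-S3 makes up 22% of the stretching of the two breaking bonds in the imaginary mode, and C6-O7 makes up 78% of the stretching of the two breaking bonds in the imaginary mode. As for the place of the saddle point along the path, the blind forecast that the transition state would be central holds: the saddle point is central.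

That leaves the energy, the number a synthetic chemist asks about when planning the step. Energies are given in electronic energy at ωB97M-V/def2-TZVP//B3LYP-D3(BJ)/def2-SVP in the gas phase, unless something else is named, and a barrier is counted from the minimum at the reactant end of the path. The loss of sulfur dioxide comes with a 6.8 kcal/mol reaction energy in electronic energy between the minima at the two ends of the path at ωB97M-V/def2-TZVP//B3LYP-D3(BJ)/def2-SVP in the gas phase. The climb out of the sultine comes to a barrier of 29.9 kcal/mol in electronic energy above the minimum at the reactant end of the path at ωB97M-V/def2-TZVP//B3LYP-D3(BJ)/def2-SVP in the gas phase. The blind forecast of 22.0 kcal/mol for the barrier in electronic energy above the minimum at the reactant end of the path at ωB97M-V/def2-TZVP//B3LYP-D3(BJ)/def2-SVP in the gas phase was 7.9 kcal/mol too low.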